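`N#C[C:1]1=[CH:10]C(=O)C=CC1=O.FC(F)(F)[C:6](=[O:5])[O:4][OH:7]`

Read from the structures as drawn, the ring double bond C1-C10 of `N#C[C:1]1=[CH:10]C(=O)C=CC1=O` has a cyano group on C1 and a hydrogen on C10, and each of these two carbons is bonded to a ring carbonyl carbon. Its partner is the peracid `[O:5]=[C:6]([O:4][OH:7])C(F)(F)F`, in which a trifluoromethyl group sits on the carbonyl carbon C6, O5 is the carbonyl oxygen, and the chain runs from C6 through O4 to O7, which carries H7. The reaction in full is `N#C[C:1]1=[CH:10]C(=O)C=CC1=O.FC(F)(F)[C:6](=[O:5])[O:4][OH:7]>>N#C[C@@:1]12C(=O)C=CC(=O)[C@@H:10]1[O:7]2.FC(F)(F)[C:6]([OH:5])=[O:4]`. As drawn, from left to right, this step is an epoxidation of an alkene by a peracid (the Prilezhaev reaction).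

The ring of `N#C[C:1]1=[CH:10]C(=O)C=CC1=O` is a six-membered carbocycle with two ketone groups and, besides C1-C10, a second carbon-carbon double bond between two carbons that each bear a hydrogen. That second double bond and both ketone groups stand unchanged in the product as drawn. On the peracid side, O7 is the atom transferred: the O7-O4 bond breaks, and the O7-H7 bond breaks as well. H7 ends on O5, where the new H7-O5 bond forms. C6-O5 drops to a single bond and O4-C6 rises to a double bond, so O4 is the carbonyl oxygen of the carboxylic acid `[O:4]=[C:6]([OH:5])C(F)(F)F`, and the trifluoromethyl group stays on C6. On the alkene side, C1-O7 forms, C10-O7 forms, and C1-C10 drops to a single bond. New in `N#C[C@:1]12[O:7][C@H:10]1C(=O)C=CC2=O` is a three-membered epoxide ring, which shares one edge with the six-membered carbocycle; C1 now bears the cyano group and the epoxide oxygen, C10 its hydrogen and the same oxygen.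

Electronic energies in the gas phase, barriers from the separated molecules; both levels on geometries from B3LYP-D3(BJ)/def2-SVP. At B3LYP/def2-SVP this step's barrier is 19.9 kcal/mol, at B3LYP-D3(BJ)/def2-SVP 15.6 kcal/mol: a move by -4.3 kcal/mol. In its class, 176 steps computed alike, the same change comes to -4.4 kcal/mol in the median and to between -5.4 kcal/mol and -3.5 kcal/mol in eight of ten: this step lies inside that span. What to allow for on a next step of this class computed alike: 1.0 kcal/mol around the barrier at B3LYP/def2-SVP with the class's median added, as in eight of ten or more of these steps. For this step the sum is 15.5 kcal/mol and the barrier at B3LYP-D3(BJ)/def2-SVP 15.6 kcal/mol: 0.1 kcal/mol apart, within the allowance; without the median added the miss is 4.3 kcal/mol; this step is itself among the 176 steps counted. This step's barrier is better taken from ωB97M-V/def2-TZVP, which on the same geometries gives 29.4 kcal/mol.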